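Let us start with what the forecaster had on its desk: two structures, the list of bonds that change, the level and the medium. What it lacked was every number of the calculation. We draw what it had, and we go slowly. Partner A is `[CH4:7]`, which bears H7 and C7, and partner B is `NCC(N)(O)[CH:9]=[C:6]=O`, which bears C6 and C9. Reading the drawing, C7-H7 breaks, C9-H7 forms, C7-C6 forms, and C9-C6 drops to a single bond. The oxygen stays on C6, which ends as the ketone carbon. The reacting atoms C7, H7, C9 and C6 make a ring of four atoms at the transition state.

The forecaster reasoned that the carbon-hydrogen bond of methane was strong and nonpolar. It judged methane a very poor hydrogen donor. It expected the electrophilic ketene to relieve only part of that difficulty. From this the forecaster inferred a figure for the climb above the complex of the two partners. The forecaster pictured the methyl fragment as only partway toward bonding at the saddle point, so C7-C6 should still be stretched. It expected H7 to stand roughly midway between C7 and C9, and it guessed a length for C9-H7 from that picture. The forecaster judged that a hydrogen in mid-transfer and a still distant carbon-carbon contact would make the transition state central.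

Now we turn to the calculation, and we take the path before any energy. The path has a single stage. We begin with the contact at C9, where the optimised saddle point has a C9-H7 distance of 1.59 Å at the transition state, and the forecast of 1.40 Å for C9-H7 came out 0.19 Å too short. Methane starts with a C7-H7 distance of 1.10 Å at the reactant end of the path, and the saddle point carries a C7-H7 distance of 1.45 Å at the transition state. Across the ring, the carbon-carbon contact stands at a C7-C6 distance of 1.83 Å. The forecast of 2.20 Å for C7-C6 came out 0.37 Å too long. The product end of the path then has a C7-C6 distance of 1.51 Å at the product end of the path.

Let us fix our terms for the next question: by bond order is meant the Wiberg bond order in the IAO basis, by charge the IAO charge, at B3LYP-D3(BJ)/def2-SVP. On the board we now write a bond order of 0.27 for C9-H7 at the transition state, a bond order of 0.55 for C7-C6 and a bond order of 0.29 for C7-H7. The old double bond shows a bond order of 1.32 for C9-C6. How far has each bond come? C9-H7 has covered 28% of the way to its product bond order, while C7-C6 has covered 55% of the way to its product bond order. Likewise, C7-H7 has covered 70% of the way to its product bond order. The three forming and breaking bonds have made 51% of their change in bond order on average. As for the look of the saddle point, the blind forecast that the transition state would be central holds: this is a central transition state.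

What about the electrons? Partner A has given up 0.27 e of charge at the transition state, and partner B has taken up 0.27 e of charge at the transition state. On the hydrogen in transit we find H7 with a charge of 0.14 e at the reactant end of the path and H7 with a charge of 0.29 e at the transition state. Among the frontier orbitals, the gap from the HOMO of partner B to the LUMO of partner A at B3LYP-D3(BJ)/def2-SVP, 8.1 eV, is smaller than the gap from the HOMO of partner A to the LUMO of partner B at B3LYP-D3(BJ)/def2-SVP, 9.6 eV.

Energies come next, and we fix the convention for them: barriers are counted from the complex of the two partners; unless something else is named they are given in electronic energy, in the gas phase, at M06-2X/def2-TZVP//B3LYP-D3(BJ)/def2-SVP. Across the whole step the calculation places a reaction energy of -24.2 kcal/mol in electronic energy between the minima at the two ends of the path at M06-2X/def2-TZVP//B3LYP-D3(BJ)/def2-SVP in the gas phase. Next, the distortion of the two partners: the electronic distortion energy of partner A at B3LYP-D3(BJ)/def2-SVP in the gas phase, 39.6 kcal/mol, is larger than that of partner B, 35.8 kcal/mol. The saddle point also carries an electronic interaction energy of -6.1 kcal/mol between the two distorted partners at the transition state at B3LYP-D3(BJ)/def2-SVP in the gas phase. Now the climb itself, with three functionals on the same geometries. The barrier in electronic energy above the complex of the two partners in the gas phase, always with the saddle point and the minima on both sides as optimised at B3LYP-D3(BJ)/def2-SVP, comes to 69.7 kcal/mol at B3LYP-D3(BJ)/def2-SVP, 71.0 kcal/mol at ωB97M-V/def2-TZVP and 70.2 kcal/mol at M06-2X/def2-TZVP. The blind forecast of 78.0 kcal/mol for the barrier in electronic energy above the complex of the two partners at M06-2X/def2-TZVP//B3LYP-D3(BJ)/def2-SVP in the gas phase came out 7.8 kcal/mol too high.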